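Notes to self on the fragmentation of `C/N=N\C(N)=O`, written out with labels as `O=[C:9](/[N:7]=[N:5]\[CH3:3])[NH2:4]>>[CH4:3].O=[C:9]=[NH:4].[N:7]#[N:5]`.

On seeing the structures, the forecaster pictured a cyclic shift of three electron pairs around a ring made of H4, N4, C9, N7, N5 and C3. It reasoned that H4 would cross from the amide nitrogen to the methyl carbon while dinitrogen is pushed out of the middle. The forecaster thought that the products would be very stable next to the azo amide, and it reasoned that this should keep the barrier below that of an ordinary process of this type. Against that, the forecaster judged the methyl carbon to be a poor acceptor for a hydrogen, so it expected the new bond to carbon to be only partly made at the saddle point. For C9-N7 the forecaster argued that the carbonyl carbon should let go of N7 readily, and it expected that bond to be stretched but still present, roughly midway. On the overall look, the forecaster concluded that the transition state would be central.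

What the drawn structures fix, before any number. C3-H4 forms. N4-H4 breaks, C9-N7 breaks and C3-N5 breaks. The pieces that leave are `C`, `N=C=O` and `N#N`. The reacting atoms make a ring of six atoms at the transition state. As for the course of the reaction, the path has a single stage.

Geometry comes next, starting with the hydrogen that moves. The optimised saddle point has C3-H4 at 1.64 Å at the transition state, against C3-H4 at 1.10 Å at the product end of the path. The blind forecast of 1.55 Å for C3-H4 at the transition state came out 0.09 Å too short, which counts as a hit. The bond that H4 is leaving goes from N4-H4 at 1.01 Å at the reactant end of the path to N4-H4 at 1.11 Å at the transition state.

Now the bond between the carbonyl carbon and the azo unit. It starts as C9-N7 at 1.46 Å at the reactant end of the path, and the calculation finds C9-N7 at 1.78 Å at the transition state. On this distance, the forecast of 1.85 Å for C9-N7 came out 0.07 Å too long, which counts as a hit. The other bond to the departing dinitrogen is C3-N5, which starts as C3-N5 at 1.47 Å at the reactant end of the path. Side by side, C3-N5 at the transition state, 2.17 Å, is longer than C9-N7, 1.78 Å.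

How high is the climb? A convention to fix for these notes: energies are given in electronic energy at ωB97M-V/def2-TZVP//B3LYP-D3(BJ)/def2-SVP in the gas phase, unless something else is named, and a barrier is counted from the minimum at the reactant end of the path. Computed for this step is a barrier in electronic energy above the minimum at the reactant end of the path at ωB97M-V/def2-TZVP//B3LYP-D3(BJ)/def2-SVP in the gas phase that comes to 51.4 kcal/mol. The blind forecast of 36.0 kcal/mol for the barrier in electronic energy above the minimum at the reactant end of the path at ωB97M-V/def2-TZVP//B3LYP-D3(BJ)/def2-SVP in the gas phase came out 15.4 kcal/mol too low. For the whole step I also want a reaction energy in electronic energy between the minima at the two ends of the path at ωB97M-V/def2-TZVP//B3LYP-D3(BJ)/def2-SVP in the gas phase that comes to -47.4 kcal/mol in my notes.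

Finally, how far along is each bond at the saddle point? One more convention: bond orders are Wiberg bond orders in the IAO basis and charges are IAO charges, at B3LYP-D3(BJ)/def2-SVP. For the hydrogen transfer, C3-H4 has covered 23% of the way to its product bond order at the transition state, and N4-H4 has covered 27% of the way to its product bond order. For the two bonds to the dinitrogen unit, C9-N7 has covered 48% of the way to its product bond order, and C3-N5 has covered 58% of the way to its product bond order. The two bonds that only change order are worth writing down as well: C9-N4 with a bond order of 1.45 and N7-N5 with a bond order of 2.48. The methyl carbon carries -0.31 e on C3 at the reactant end of the path and -0.55 e on C3 at the transition state. Over the whole ring, the four forming and breaking bonds have made 39% of their change in bond order on average. Where that puts the saddle point along the path: the blind forecast that the transition state would be central does not hold: this is an early transition state.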